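The ring of atoms in which the bonds change takes shape in this reaction: `Br/[CH:4]=[CH:5]/[CH:1]=[CH2:3].O=C1CCC[C:9](Cl)=[CH:8]1>>O=C1CCC[C@@:9]2(Cl)[C@H:4](Br)[CH:5]=[CH:1][CH2:3][C@@H:8]12`. It holds six atoms: C3, C1, C5, C4, C9 and C8. The step drawn here, read from left to right, is a Diels-Alder reaction.

What must happen in that ring? C3-C8 forms and C4-C9 forms. C8-C9 drops to a single bond, and so does C5-C4, which carries the bromine on C4. C3-C1 drops to a single bond too, while C1-C5 rises to a double bond. The chlorine stays on C9, and the product holds two six-membered rings that share C8-C9. The transition state is exo.

How high is the barrier of this one saddle point? The setting, unless another is named: electronic energy, ωB97M-V/def2-TZVP//B3LYP-D3(BJ)/def2-SVP, the gas phase, with a barrier measured from the separated molecules. The step then has a 24.0 kcal/mol barrier in electronic energy above the separated molecules at ωB97M-V/def2-TZVP//B3LYP-D3(BJ)/def2-SVP in the gas phase.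

What does zero-point energy do to that figure? The answer is a 25.5 kcal/mol barrier in electronic energy with zero-point energy above the separated molecules at ωB97M-V/def2-TZVP//B3LYP-D3(BJ)/def2-SVP in the gas phase. On the geometry's own level, going from electronic energy to electronic energy with zero-point energy at B3LYP-D3(BJ)/def2-SVP in the gas phase raises the barrier, counted from the separated molecules, by 1.5 kcal/mol.

And the enthalpy? The enthalpy of activation is the enthalpy of the transition state minus the enthalpy of the separated reactants. The calculation arrives at a 24.8 kcal/mol barrier in enthalpy above the separated molecules at ωB97M-V/def2-TZVP//B3LYP-D3(BJ)/def2-SVP in the gas phase. Going from electronic energy to enthalpy at B3LYP-D3(BJ)/def2-SVP in the gas phase moves the barrier, counted from the separated molecules, by 0.8 kcal/mol: the two values count as about the same.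

Where does free energy place the saddle point? The step has a 39.5 kcal/mol barrier in free energy (harmonic, 1 atm) above the separated molecules at ωB97M-V/def2-TZVP//B3LYP-D3(BJ)/def2-SVP in the gas phase. Going from electronic energy to free energy (harmonic, 1 atm) at B3LYP-D3(BJ)/def2-SVP in the gas phase raises the barrier, counted from the separated molecules, by 15.5 kcal/mol.

What do the low modes change? Their treatment brings a 40.2 kcal/mol barrier in free energy (low modes after Grimme, 1 atm) above the separated molecules at ωB97M-V/def2-TZVP//B3LYP-D3(BJ)/def2-SVP in the gas phase.

And the standard state? The harmonic treatment now comes to a 37.6 kcal/mol barrier in free energy (harmonic, 1 M) above the separated molecules at ωB97M-V/def2-TZVP//B3LYP-D3(BJ)/def2-SVP in the gas phase. The low-mode treatment comes to a 38.3 kcal/mol barrier in free energy (low modes after Grimme, 1 M) above the separated molecules at ωB97M-V/def2-TZVP//B3LYP-D3(BJ)/def2-SVP in the gas phase.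

What happens when the structures stay and the method of the energy changes? One set of structures, the saddle point and the minima on both sides as optimised at B3LYP-D3(BJ)/def2-SVP, gives a barrier in electronic energy above the separated molecules in the gas phase of 17.1 kcal/mol at B3LYP-D3(BJ)/def2-SVP, 31.8 kcal/mol at B3LYP/6-31G(d), 23.8 kcal/mol at M06-2X/def2-TZVP and 24.0 kcal/mol at ωB97M-V/def2-TZVP. With B3LYP-D3(BJ)/def2-SVP as the reference, B3LYP/6-31G(d)//B3LYP-D3(BJ)/def2-SVP gives a barrier, counted from the separated molecules, that is 14.7 kcal/mol higher, in electronic energy in the gas phase. With B3LYP-D3(BJ)/def2-SVP as the reference, M06-2X/def2-TZVP//B3LYP-D3(BJ)/def2-SVP gives a barrier, counted from the separated molecules, that is 6.7 kcal/mol higher, in electronic energy in the gas phase.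

Does a surrounding continuum move the barrier? At B3LYP-D3(BJ)/def2-SVP, in electronic energy, a conductor-like polarizable continuum model of acetonitrile in place of the gas phase moves the barrier, counted from the separated molecules, by 0.4 kcal/mol: the two values count as about the same. At B3LYP-D3(BJ)/def2-SVP, in electronic energy, the SMD (solvation model based on density) continuum model of acetonitrile in place of the gas phase moves the barrier, counted from the separated molecules, by 0.5 kcal/mol: the two values count as about the same. At B3LYP-D3(BJ)/def2-SVP, in electronic energy, a conductor-like polarizable continuum model of toluene in place of the gas phase moves the barrier, counted from the separated molecules, by 0.2 kcal/mol: the two values count as about the same. At B3LYP-D3(BJ)/def2-SVP, in electronic energy, the SMD (solvation model based on density) continuum model of toluene in place of the gas phase raises the barrier, counted from the separated molecules, by 1.2 kcal/mol.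

Where does the step lead? The step has a reaction energy that comes to -35.5 kcal/mol in electronic energy between the minima at the two ends of the path at B3LYP-D3(BJ)/def2-SVP in the gas phase. The path ends with a reaction energy that comes to -39.4 kcal/mol in electronic energy between the minima at the two ends of the path at ωB97M-V/def2-TZVP//B3LYP-D3(BJ)/def2-SVP in the gas phase.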